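Notes to self, two reactions side by side: the 4-chlorophenyl member, `Clc1ccc([C:10]2=[C:3](Cl)[C:5](=[O:2])[C:9](=[O:8])[O:6]2)cc1>>[O+:8]#[C-:9].Clc1ccc([C:10](=[O:6])[C:3](Cl)=[C:5]=[O:2])cc1`, and the isopropyl member, `CC(C)[C:10]1=[C:3](Cl)[C:5](=[O:2])[C:9](=[O:8])[O:6]1>>CC(C)[C:10]([C:3](Cl)=[C:5]=[O:2])=[O:6].[C-:9]#[O+:8]`.

Taken from left to right as drawn, the one reaction is a loss of carbon monoxide from a furan-2,3-dione to an alpha-oxoketene and so is the other.

Both members share one skeleton: a five-membered ring of O6, C9, C5, C3 and C10, with chlorine on C3, O2 on C5 and O8 on C9. That ring, one molecule, is the whole left-hand side in each case. The right-hand side is two molecules: carbon monoxide, made of C9 and O8, and an open chain in which C10 carries O6 and links through C3, with its chlorine, to C5 and O2.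

Bond changes, written once for both members. O6-C9 breaks and C9-C5 breaks, which opens the ring and leaves C9 bonded to O8 alone. No pair of atoms on the right-hand side is bonded that was unbonded on the left-hand side. O6-C10 rises to a double bond, C5-C3 rises to a double bond, and C3-C10 drops to a single bond. C9-O8, double on the left-hand side, is triple on the right-hand side, with a formal minus on C9 and a formal plus on O8.

The one changed group is the substituent on C10: 4-chlorophenyl in one member, isopropyl in the other. On the left-hand side it is on a ring carbon, on the right-hand side on the carbonyl carbon of the chain. That places it on an atom whose bonds change, O6-C10 and C3-C10, and next to O6, one end of a bond that breaks. C9 and C5 lie two bonds from C10.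

Right-hand side less left-hand side, taken between the separate, relaxed molecules of the two sides: that is either member's reaction energy; the reaction energies compared are electronic ones, from the single level B3LYP-D3(BJ)/def2-SVP; a difference of 1.0 kcal/mol or less is too close to call; above that, the lower reaction energy is the more negative or less positive one; the same structures, those optimised in the gas phase, are used in both media.

Taken in the gas phase, the reaction energy is 29.0 kcal/mol in the 4-chlorophenyl member's case and 25.3 kcal/mol in the isopropyl member's; the isopropyl member's reaction energy is the lower of the two, by 3.7 kcal/mol.

The reaction energies in a conductor-like polarizable continuum model of toluene are 30.1 kcal/mol (the 4-chlorophenyl member) and 26.6 kcal/mol (the isopropyl member), so that the isopropyl member lies 3.5 kcal/mol lower.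

Run the isopropyl member's reaction forwards and the 4-chlorophenyl member's backwards, on paper: the energy of that exchange is the isopropyl member's reaction energy less the 4-chlorophenyl member's.

As the medium changes, the 4-chlorophenyl member's reaction energy shifts by +1.1 kcal/mol, the isopropyl member's by +1.3 kcal/mol; that takes the difference from -3.7 kcal/mol to -3.5 kcal/mol: a change of 0.2 kcal/mol.

The count for this class covers 341 pairs built from 235 reactions: one reaction energy shifts by 0.9 kcal/mol and a pair's difference by 0.2 kcal/mol (median sizes); in eight pairs out of ten the difference changes by 0.5 kcal/mol at most; 196 pairs can be ranked in the gas phase, and in the conductor-like model of toluene the ranking is unchanged in 190, reversed in none and lost, as too close, in 6; this pair is part of that count.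

On a further pair from this class, carry the difference in the gas phase over unchanged; eight times out of ten the difference in the conductor-like model of toluene lies within 0.5 kcal/mol of that; the lower member stays the lower in 190 of 196 pairs that can be ranked; one reaction energy alone shifts by 0.9 kcal/mol in the median, at least double the 0.2 kcal/mol of a difference; the 0.5 kcal/mol reflects how the differences scatter, not how accurate the continuum model is.

Held against that rule, this pair's difference changes by 0.2 kcal/mol, within the rule's 0.5 kcal/mol; the isopropyl member stays the lower member, in the gas phase and in the conductor-like model of toluene.

How often such an estimate holds was counted on some computed cases of the class; for further cases it may hold less often.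

B3LYP-D3(BJ)/def2-SVP puts the gas-phase reaction energies too high: on the same geometries ωB97M-V/def2-TZVP gives +20.4 kcal/mol for the 4-chlorophenyl member and +19.0 kcal/mol for the isopropyl member.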